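`C1CCC([C@@H:2]([CH:7]=[CH2:3])[S:4][C:9]#[N:8])C1>>C1CCC(/[CH:2]=[CH:7]/[CH2:3][N:8]=[C:9]=[S:4])C1`

`Fc1cc(F)cc([C@@H:2]([CH:7]=[CH2:3])[S:4][C:9]#[N:8])c1>>Fc1cc(F)cc(/[CH:2]=[CH:7]/[CH2:3][N:8]=[C:9]=[S:4])c1`

One class holds both reactions shown: taken from left to right as drawn, either one is a [3,3]-sigmatropic rearrangement of an allylic cyanate or thiocyanate to an isocyanate or isothiocyanate.

Same in both reactions: the drawn bonds change along one chain of six atoms, N8, C9, S4, C2, C7, C3. Left-hand side of the cyclopentyl member and of the 3,5-difluorophenyl member: an allylic thiocyanate, with S4 on C2, a cyano group on S4 (C9 triple-bonded to N8) and a terminal alkene whose methylene end is C3. Right-hand side of each: an allylic isothiocyanate, with N8 on C3 and the alkene between C2 and C7, drawn trans. New on the right-hand side is N8-C3; S4-C2 is gone. C2-C7 rises to a double bond and C7-C3 drops to a single bond. C9-S4 rises to a double bond, and N8-C9 is triple on the left-hand side and double on the right-hand side. The one changed group is the substituent on C2: a cyclopentyl ring in the cyclopentyl member, a 3,5-difluorophenyl ring in the 3,5-difluorophenyl member. On both sides it sits directly on C2, an atom whose bonds change. The two fluorines of the 3,5-difluorophenyl member sit further off, on ring carbons that are not bonded to C2.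

The same structures, those optimised in the gas phase, are used in both media; what is compared throughout is the electronic reaction energy at B3LYP-D3(BJ)/def2-SVP; right-hand side less left-hand side, taken between the reactant and the product, each at its lowest located minimum: that is either member's reaction energy; a difference of 1.0 kcal/mol or less is too close to call; above that, the lower reaction energy is the more negative or less positive one.

The cyclopentyl member has a reaction energy of -12.3 kcal/mol in the gas phase, the 3,5-difluorophenyl member one of -17.6 kcal/mol; the difference comes to 5.3 kcal/mol, and the lower value belongs to the 3,5-difluorophenyl member.

Taken in a conductor-like polarizable continuum model of acetonitrile, the reaction energy is -10.1 kcal/mol in the cyclopentyl member's case and -15.8 kcal/mol in the 3,5-difluorophenyl member's, so that the 3,5-difluorophenyl member lies 5.7 kcal/mol lower.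

The 3,5-difluorophenyl member's reaction energy less the cyclopentyl member's equals the energy of an exchange on paper, in which the 3,5-difluorophenyl member's reaction runs forwards and the cyclopentyl member's backwards.

The shifts from the gas phase to the conductor-like model of acetonitrile are +2.2 kcal/mol (the cyclopentyl member) and +1.8 kcal/mol (the 3,5-difluorophenyl member); with its sign, the difference is -5.3 kcal/mol before and -5.7 kcal/mol after the change, 0.4 kcal/mol apart.

For this class the count runs over 205 pairs, which draw on 147 reactions: by size, reaction energies shift by 2.8 kcal/mol in the median and differences change by 0.5 kcal/mol; eight in ten differences change by no more than 1.0 kcal/mol; 151 pairs can be ranked in the gas phase, and in the conductor-like model of acetonitrile the ranking is unchanged in 136, reversed in none and lost, as too close, in 15; this pair was itself counted.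

For one more pair from the class, no correction is applied: the difference in the gas phase is taken over in the conductor-like model of acetonitrile, and eight times out of ten that misses by 1.0 kcal/mol or less; the lower member stays the lower in 136 of 151 pairs that can be ranked; one reaction energy alone shifts by 2.8 kcal/mol in the median, at least double the 0.5 kcal/mol of a difference; whether the continuum model is right in itself, these counts do not say.

For this pair the rule is off by 0.4 kcal/mol, a miss within the 1.0 kcal/mol that covers eight pairs in ten; the 3,5-difluorophenyl member stays the lower member, in the gas phase and in the conductor-like model of acetonitrile.

How often such an estimate holds was counted on some computed cases of the class; for further cases it may hold less often.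

The gas-phase reaction energies are better taken from ωB97M-V/def2-TZVP, which on the same geometries gives -4.4 kcal/mol for the cyclopentyl member and -8.2 kcal/mol for the 3,5-difluorophenyl member.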